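What can be read off the drawings before any number is asked for? The azide `COC(=O)C[N:8]=[N+:1]=[N-:7]` carries an ester-bearing methylene group on N8, and N7 stands at the open end of the three nitrogens. It meets one of two alkenes: `O=C[CH:9]=[CH2:4]` in the formyl member, `CC(=O)O[CH:9]=[CH2:4]` in the acetoxy member. Drawn out, the formyl member runs `COC(=O)C[N:8]=[N+:1]=[N-:7].O=C[CH:9]=[CH2:4]>>COC(=O)C[N:8]1[N:1]=[N:7][C@@H:9](C=O)[CH2:4]1`; the acetoxy member runs `COC(=O)C[N:8]=[N+:1]=[N-:7].CC(=O)O[CH:9]=[CH2:4]>>COC(=O)C[N:8]1[N:1]=[N:7][C@H:9](OC(C)=O)[CH2:4]1`. N8-C4 and N7-C9 form in both, and a ring of five atoms closes. C4-C9 drops to a single bond, and N8-N1 drops to a single bond as well.

What has been changed? One group, the one on C9, an atom that gains a bond. In the formyl member that group is joined to C9 through its carbonyl carbon, in the acetoxy member through an oxygen. C4 carries hydrogens alone in both members.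

What should that one group do to the barrier? The forecaster reasoned that the acetoxy oxygen would enrich the alkene and would do little to lower its empty orbital. It thought that the pairing of C9 with N7 would force this member into its less favourable orientation. The forecaster expected the formyl group to lower the empty orbital and to place the largest coefficient of that orbital on C4, where N8 would attack. The forecaster concluded that the formyl member would have the clearly lower barrier, and it guessed a size for the gap.

What follows is electronic energy at ωB97M-V/def2-TZVP on geometries from B3LYP-D3(BJ)/def2-SVP in the gas phase, with each barrier counted from the separated molecules, wherever nothing else is named. The blind forecast that the formyl member would have the lower barrier holds: the barrier in electronic energy above the separated molecules at ωB97M-V/def2-TZVP//B3LYP-D3(BJ)/def2-SVP in the gas phase for the acetoxy member, 21.9 kcal/mol, is higher than that for the formyl member, 13.8 kcal/mol. As to the size of the gap, the blind forecast of 4.0 kcal/mol for the gap by which the formyl member would lie below the other, both barriers taken in electronic energy above the separated molecules at ωB97M-V/def2-TZVP//B3LYP-D3(BJ)/def2-SVP in the gas phase, came out 4.1 kcal/mol too small. In the calculation, the barrier in electronic energy above the separated molecules at ωB97M-V/def2-TZVP//B3LYP-D3(BJ)/def2-SVP in the gas phase of the acetoxy member lies 8.1 kcal/mol above that of the formyl member.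

Now the transition states. The bond orders are of Wiberg's kind, in the IAO basis, at B3LYP-D3(BJ)/def2-SVP. Where does each stand on the path? The transition state is early in both members.

The group stands on C9. The bond to ask about next is N7-C9, the one that ends there. How far has it come? The share of its change in bond order that N7-C9 has made at the transition state of the formyl member, 28%, is smaller than that at the transition state of the acetoxy member, 36%. And what of N8-C4, which ends on the carbon with hydrogens alone, and of the mean over the two forming bonds? The two members are about the same in the mean share of their change in bond order that the two forming bonds have made and the share of its change in bond order that N8-C4 has made, all at the transition state.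

How evenly do the two forming bonds change? The synchronicity at the transition state of the acetoxy member, 0.95, is larger than that at the transition state of the formyl member, 0.78. At the transition state of the acetoxy member, N8-C4 and N7-C9 are about equally far along.

Where does each step end? The products are `COC(=O)CN1C[C@H](C=O)N=N1` and `COC(=O)CN1C[C@@H](OC(C)=O)N=N1`, and each holds the new ring. How much energy separates each from its starting molecules? The reaction energy in electronic energy between the separate, relaxed molecules of the two sides at ωB97M-V/def2-TZVP//B3LYP-D3(BJ)/def2-SVP in the gas phase for the acetoxy member, -32.6 kcal/mol, is lower than that for the formyl member, -29.5 kcal/mol.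

How do the barriers stand at the level used for the geometries? The barrier in electronic energy above the separated molecules at B3LYP-D3(BJ)/def2-SVP in the gas phase for the formyl member, 6.4 kcal/mol, is lower than that for the acetoxy member, 13.6 kcal/mol.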